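`[CH2:1]1[CH2:2][CH2:5][C:6]([CH2:4][CH2:3]1)([CH2:8]C(=O)Sc1ccccc1)[CH2:7]NC(OC(C)(C)C)=O`

I look at the ring first: C6-C4-C3-C1-C2-C5. Every atom in it is carbon. Here is the whole molecule: `[CH2:1]1[CH2:2][CH2:5][C:6]([CH2:4][CH2:3]1)([CH2:8]C(=O)Sc1ccccc1)[CH2:7]NC(OC(C)(C)C)=O`. C6 holds both arms. C7 leads to the carbamate nitrogen, and a tert-butyl group closes that end. C8 leads to a thioester, with a phenyl ring on sulfur. What happens here is a cyclohexane ring moving out of its chair. I track that ring and let the arms ride along. Behind the energies and geometries stands a neural network potential named OrbMol v2.

The forecaster took the bare saturated ring as the baseline, with all the substitution gathered at the quaternary C6. The forecaster reasoned that the axial arm at C7, carrying the carbamate nitrogen, pressed on the axial hydrogens of C3 and C2, and that leaving the chair let it splay outward. A twist-boat also looked like a natural home for a geminal pair, which promised a cheaper end state than in the bare ring. The transition region seemed to gain less, as the torsions around C6 had to eclipse and the quaternary centre had heavier gauche contacts with C4 and C5, and the barrier was judged to fall only slightly below the parent value. The carbamate hydrogen on nitrogen seemed able to reach the thioester carbonyl oxygen in a loop across C7, C6 and C8, a small effect that could slightly penalise the end state. The tert-butyl and phenyl ends were dismissed as remote spectators.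

Now I open the calculation. The chair is the one in which C7 on C6 is axial and C8 on C6 is equatorial. A chair stands at the start and a boat-like form at the end. In the chair the total pucker of the ring is 0.56 Å, at the transition state 0.58 Å, in the boat-like form 0.75 Å. Barriers count from the starting minimum, in gas-phase electronic energy, unless noted. I find a 10.4 kcal/mol barrier in electronic energy. The barrier is that of a single initial conformer. I hold the forecast against it. The guess for the barrier in electronic energy, 10.0 kcal/mol, was 0.4 kcal/mol too low. The potential was fitted to ωB97M-V in def2-TZVPD. I move to the end state. The step ends 5.8 kcal/mol above its start in electronic energy. For the end minus the start in electronic energy the guess came to 5.0 kcal/mol, 0.8 kcal/mol too low. The profile also gives a barrier of 4.6 kcal/mol in electronic energy for the way back. I add heat and motion, and the step carries a free energy barrier of 10.4 kcal/mol at 298 K (low modes after Grimme). The free energy of the step at 298 K comes to 5.8 kcal/mol. A chair with an axial group need not be the lower of the ring's two chairs. The inverted chair lies beyond this step and was left out.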